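Student: In `Br[C:3](=[CH2:2])[CH:4]=[O:7].CCO[CH:1]=[CH2:9]>>CCO[C@@H:1]1[O:7][CH:4]=[C:3](Br)[CH2:2][CH2:9]1`, which bonds have to be made and broken, and how large is the barrier?

Tutor: Two bonds have to be made, C2-C9 and O7-C1, and no pair of bonded atoms comes apart. The step drawn here, read from left to right, is a hetero-Diels-Alder reaction of a heterodiene with an alkene. The heterodiene is `[CH2:2]=[C:3](Br)[CH:4]=[O:7]`, a chain of four atoms, O7, C4, C3 and C2. Its oxygen O7 is double-bonded to C4, which bears one hydrogen and is joined to C3. C3 carries the bromine and is double-bonded to C2, a methylene end. The alkene is `[CH2:9]=[CH:1]OCC`: C9 is its methylene end, and C1 bears one hydrogen and the ethoxy group. C2 of the heterodiene meets C9 of the alkene, and O7 meets C1, the carbon with the ethoxy group. In the same step, C4-O7, C2-C3 and C9-C1 each drop to a single bond, and C3-C4 rises to a double bond. The product `CCO[C@H:1]1[CH2:9][CH2:2][C:3](Br)=[CH:4][O:7]1` has a new six-membered ring, closed by C2-C9 and O7-C1. C1 now bears O7, the ethoxy group, one hydrogen and C9, and the bromine stands on C3 of the new double bond to C4.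

Both barriers count from the separated molecules, at B3LYP-D3(BJ)/def2-SVP, with geometries and harmonic frequencies of that level, as ideal gases at 298.15 K and 1 atm each; in this class two molecules meet at the saddle point. A Gibbs free energy of activation adds to the electronic barrier the changes in zero-point energy, thermal enthalpy and, times minus the temperature, entropy. In electronic energy the barrier is 7.4 kcal/mol, in free energy 21.9 kcal/mol: this step's correction comes to +14.5 kcal/mol. By itself the entropy term is +13.3 kcal/mol: two molecules that moved freely are one unit at the saddle point, and that motion is now vibration. In the 153 steps counted for this class the median correction is +14.6 kcal/mol, four in five from +13.8 kcal/mol to +15.5 kcal/mol; this step's correction lies inside that range. Adding 14.6 kcal/mol to the electronic barrier of each of these steps gave the one in free energy to within 0.9 kcal/mol in at least four cases in five: the margin to keep. On this step the rule predicts 22.0 kcal/mol, the calculation finds 21.9 kcal/mol, 0.1 kcal/mol away, inside the margin. This step's electronic barrier is better taken from ωB97M-V/def2-TZVP, which on the same geometries gives 15.0 kcal/mol.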